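`C[Se:9]C1CC1.Clc1ccc([C:1](=[O:8])[O:7][OH:5])cc1`

Se9 in `C[Se:9]C1CC1` carries a methyl group and a cyclopropyl ring, a three-membered carbon ring joined to selenium through one of its carbons. In `Clc1ccc([C:1](=[O:8])[O:7][OH:5])cc1` the reacting oxygens O5 and O7 stand next to the carbonyl carbon C1, which also bears the double-bonded O8 and a six-membered benzene ring with a chlorine atom para to C1. On the other side of the arrow stand `C[Se@:9](C1CC1)=[O:5]` and `Clc1ccc([C:1]([OH:8])=[O:7])cc1`. The step drawn here, read from left to right, is an oxidation of a selenide to the selenoxide by a peracid.

On the left, Se9 has two carbon groups and no oxygen, and the peracid ends in a chain of O7, O5 and H5 on C1. On the right, Se9-O5 is a new bond, drawn as a double bond. O5 leaves its partner O7 and passes to Se9, and O5-O7 breaks. H5 also leaves O5, as O5-H5 breaks, and it passes to O8, where H5-O8 forms. The drawing changes at C1 as well: C1-O8 drops to a single bond, and O7-C1 rises to a double bond. The two oxygens on C1 trade roles. O7, the peroxy oxygen of the peracid, is the carbonyl oxygen of the chlorobenzoic acid on the right, and O8, the carbonyl oxygen on the left, is its hydroxyl oxygen. Se9 in the selenoxide bears a methyl group, a cyclopropyl ring and O5, and the structure is drawn as one of its two mirror-image forms.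

Reaction energies are differences between the separate, relaxed molecules of the two sides; the comparison is of electronic energies in the gas phase; both levels are run on one set of geometries, from B3LYP-D3(BJ)/def2-SVP. From B3LYP-D3(BJ)/def2-SVP to ωB97M-V/def2-TZVP this step's reaction energy goes from -27.8 kcal/mol to -32.9 kcal/mol: a shift of -5.1 kcal/mol. Within the class, over 47 counted steps, the median shift is -5.1 kcal/mol, with eight of ten between -6.0 kcal/mol and -3.7 kcal/mol; this step, one of those counted, lies inside that span. For a further step in this class, the reaction energy at ωB97M-V/def2-TZVP is estimated as the one at B3LYP-D3(BJ)/def2-SVP less 5.1 kcal/mol, give or take 1.4 kcal/mol, that span's farthest reach from its median; such a margin covers the move from one level to the other and says nothing of the error left at the second. Worked on this step, -27.8 kcal/mol less 5.1 kcal/mol makes -32.9 kcal/mol: the value at ωB97M-V/def2-TZVP, to the tenth; taken over unchanged, the value at B3LYP-D3(BJ)/def2-SVP would lie 5.1 kcal/mol from the one at ωB97M-V/def2-TZVP.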